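`COC(=O)C[C:1]#[N+:8][S-:2].c1cncc([C:5]#[CH:6])c1>>COC(=O)C[c:1]1[n:8][s:2][c:5](-c2cccnc2)[cH:6]1`

`COC(=O)C[C:1]#[N+:8][S-:2].c1coc([C:5]#[CH:6])n1>>COC(=O)C[c:1]1[n:8][s:2][c:5](-c2ncco2)[cH:6]1`

Each of the two reactions drawn here, read from left to right, is a 1,3-dipolar cycloaddition of a nitrile sulfide to an alkyne.

The single change between the two structures is the ring on the alkyne: a pyridine ring in the 3-pyridyl member, an oxazole ring in the oxazol-2-yl member. The nitrile sulfide is the same molecule in both: a methyl ester, then a methylene carbon, then C1, which is triple-bonded to N8, and N8 is bonded to S2. Formal charges: plus on N8, minus on S2. The partner is a terminal alkyne, with C5 and C6 joined by the triple bond; C6 bears a hydrogen and C5 bears the ring. Two bonds form in both reactions, C1-C6 and S2-C5, and neither drawing has a bond breaking. C1-N8 and C6-C5 are triple bonds in the reactants and ring bonds in the products. The changed group sits directly on C5, an atom that takes up a new bond, with C6 bonded to C5 on the other side. In the 3-pyridyl member it is a six-membered ring with one nitrogen, attached through the carbon meta to that nitrogen. In the oxazol-2-yl member it is a five-membered ring with one oxygen and one nitrogen, attached through the carbon between those two. Each product has a new five-membered ring made of C1, N8, S2, C5 and C6. There C1 keeps the methylene and ester chain, C6 keeps its hydrogen, and C5 keeps the 3-pyridyl or oxazol-2-yl group.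

Both members' barriers are counted from the separated molecules; no structure is optimised anew for either level: the geometries are those of B3LYP-D3(BJ)/def2-SVP; electronic energy and the gas phase apply to every barrier here; two barriers that lie 1.0 kcal/mol or less apart count as too close to call.

At M06-2X/def2-TZVP one finds a barrier of 11.4 kcal/mol for the 3-pyridyl member and of 9.7 kcal/mol for the oxazol-2-yl member, a gap of 1.7 kcal/mol with the oxazol-2-yl member as the lower.

The 3-pyridyl member comes to a barrier of 10.2 kcal/mol at ωB97M-V/def2-TZVP, the oxazol-2-yl member to one of 8.3 kcal/mol: the two lie 1.9 kcal/mol apart, and the oxazol-2-yl member has the lower barrier.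

The 3-pyridyl member's barrier moves by -1.2 kcal/mol from M06-2X/def2-TZVP to ωB97M-V/def2-TZVP, the oxazol-2-yl member's by -1.4 kcal/mol: the gap (the oxazol-2-yl member's barrier less the 3-pyridyl member's) goes from -1.7 kcal/mol to -1.9 kcal/mol and so moves by 0.2 kcal/mol.

Among 434 counted pairs that 325 reactions of the class form, by size, the median move is 2.0 kcal/mol for a barrier and 0.1 kcal/mol for a gap, and eight gaps of ten move by 0.4 kcal/mol or less; 162 of the pairs have a gap that is called at M06-2X/def2-TZVP: at ωB97M-V/def2-TZVP the order is kept in 135 of these, turned round in none and too close to call in 27; this pair is one of those counted.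

Where a further pair of the class comes in, carry the gap over from M06-2X/def2-TZVP to ωB97M-V/def2-TZVP unchanged and allow 0.4 kcal/mol, which covers eight cases of ten; the barriers themselves move at least twice as far: 2.0 kcal/mol in the median against 0.1 kcal/mol; how true either level is lies outside these numbers.

This pair's own move of the gap, 0.2 kcal/mol, lies within the 0.4 kcal/mol that covers eight cases of ten; the pair's order holds: the oxazol-2-yl member has the lower barrier at M06-2X/def2-TZVP and at ωB97M-V/def2-TZVP.

How often such an estimate holds was counted on some computed cases of the class; for further cases it may hold less often.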